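Start with the drawing and with what sits on the reacting atoms: `C1CC[CH:9]=[N+:3]([O-:5])C1.C[C:6]#[C:8]c1ccco1>>C[C:6]1=[C:8](c2ccco2)[C@H:9]2CCCC[N:3]2[O:5]1`. In the left-hand molecule, C9 is a ring carbon with one hydrogen, doubly bonded to N3. N3 carries O5, with a formal plus on the nitrogen and a formal minus on the oxygen. C9 and N3 both belong to a six-membered ring whose other four members are saturated carbons. In the alkyne, C6 bears a methyl group and C8 bears a furan ring, attached through the ring carbon next to the furan oxygen. Two bonds form, C9-C8 and O5-C6, and they close a five-membered ring of C6, C8, C9, N3 and O5. C9-N3 drops to a single bond. C8-C6 is drawn triple on the left and double on the right, and C9 is a stereocentre in the product.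

The step drawn here, read from left to right, is a 1,3-dipolar cycloaddition of a nitrone to an alkyne.

From the structures alone, the forecaster reasoned that an internal alkyne with an electron-rich heteroaryl group would not be strongly activated. The forecaster concluded that the barrier would sit somewhat above that of an electron-poor alkyne. For the overall energy, the forecaster reasoned that two pi bonds would be traded for two sigma bonds and that the nitrone would lose its charge separation. It expected a strongly exothermic step because the product would keep a strong carbon-carbon double bond.

Time for the calculation. Here the level is ωB97M-V/def2-TZVP//B3LYP-D3(BJ)/def2-SVP in the gas phase, energies are told in electronic energy and a barrier is measured from the separated molecules, save where something else is named. In the calculation, the climb to the saddle point comes out as a barrier of 12.4 kcal/mol in electronic energy above the separated molecules at ωB97M-V/def2-TZVP//B3LYP-D3(BJ)/def2-SVP in the gas phase. The blind forecast of 15.0 kcal/mol for the barrier in electronic energy above the separated molecules at ωB97M-V/def2-TZVP//B3LYP-D3(BJ)/def2-SVP in the gas phase was 2.6 kcal/mol too high.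

Next, the same structures under other methods. On the geometries optimised at B3LYP-D3(BJ)/def2-SVP, the saddle point's and those of the minima on both sides, the barrier in electronic energy above the separated molecules in the gas phase comes to 8.0 kcal/mol at B3LYP-D3(BJ)/def2-SVP, 8.1 kcal/mol at B3LYP-D3(BJ)/6-31G(d), 13.3 kcal/mol at B3LYP-D3(BJ)/def2-TZVP, 14.5 kcal/mol at M06-2X/def2-TZVP and 12.4 kcal/mol at ωB97M-V/def2-TZVP. Three shifts are worth writing down for later, one at a time. With B3LYP-D3(BJ)/def2-SVP as the reference, B3LYP-D3(BJ)/6-31G(d)//B3LYP-D3(BJ)/def2-SVP moves the barrier, counted from the separated molecules, by no more than 0.1 kcal/mol, in electronic energy in the gas phase: the two values count as about the same. For the second one, with B3LYP-D3(BJ)/def2-SVP as the reference, B3LYP-D3(BJ)/def2-TZVP//B3LYP-D3(BJ)/def2-SVP gives a barrier, counted from the separated molecules, that is 5.3 kcal/mol higher, in electronic energy in the gas phase. The third one is this: with B3LYP-D3(BJ)/def2-SVP as the reference, M06-2X/def2-TZVP//B3LYP-D3(BJ)/def2-SVP gives a barrier, counted from the separated molecules, that is 6.5 kcal/mol higher, in electronic energy in the gas phase.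

Now, where the step leads. The path ends with a reaction energy of -41.4 kcal/mol in electronic energy between the minima at the two ends of the path at ωB97M-V/def2-TZVP//B3LYP-D3(BJ)/def2-SVP in the gas phase. The same path also has a reaction energy of -37.0 kcal/mol in electronic energy between the minima at the two ends of the path at B3LYP-D3(BJ)/def2-SVP in the gas phase. The calculation adds a reaction energy of -51.6 kcal/mol in electronic energy between the separate, relaxed molecules of the two sides at ωB97M-V/def2-TZVP//B3LYP-D3(BJ)/def2-SVP in the gas phase. The blind forecast of -40.0 kcal/mol for the reaction energy in electronic energy between the separate, relaxed molecules of the two sides at ωB97M-V/def2-TZVP//B3LYP-D3(BJ)/def2-SVP in the gas phase was 11.6 kcal/mol too high.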